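In `C/[CH:8]=[CH:3]/[CH:2]=[O:5].CS[CH:1]=[CH2:9]>>CS[C@H:1]1[O:5][CH:2]=[CH:3][C@@H:8](C)[CH2:9]1` a methyl group sits on C8, at one end of the chain C8, C3, C2, O5, while C2 carries only hydrogen beside its oxygen O5. On the partner, a methylthio group sits on C1, one of the two alkene carbons, and C9 is a methylene end. The step drawn here, read from left to right, is a hetero-Diels-Alder reaction of a heterodiene with an alkene. Two bonds must form: C8-C9 joins the methyl-bearing carbon to the methylene end, and O5-C1 joins the oxygen to the sulfur-bearing carbon. The drawing also shows C8-C3, C2-O5 and C9-C1 each dropping to a single bond, while C3-C2 rises to a double bond. The product is a six-membered ring that holds one oxygen, with the methyl group on C8 and the methylthio group on C1.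

The saddle point and the minima on both sides were optimised at B3LYP-D3(BJ)/def2-SVP, and every other level here is a single point on those geometries. At the saddle point the reacting atoms form a ring of six atoms, and its shape is endo, with the methylthio group as the reference group. How high is the barrier for this step, and how far does that number differ from level to level? The setting, unless another is named: electronic energy, B3LYP-D3(BJ)/def2-SVP, the gas phase, with a barrier measured from the separated molecules.

Three other levels come in turn, those with the basis set of the geometry's own level taken up first. Within that basis set, going from B3LYP-D3(BJ)/def2-SVP to B3LYP/def2-SVP//B3LYP-D3(BJ)/def2-SVP, in electronic energy in the gas phase, raises the barrier, counted from the separated molecules, by 8.9 kcal/mol. Still within that basis set, going from B3LYP-D3(BJ)/def2-SVP to PBE0-D3(BJ)/def2-SVP//B3LYP-D3(BJ)/def2-SVP, in electronic energy in the gas phase, lowers the barrier, counted from the separated molecules, by 2.7 kcal/mol. Across a change of basis set, going from B3LYP-D3(BJ)/def2-SVP to ωB97X-D/6-311+G(d,p)//B3LYP-D3(BJ)/def2-SVP, in electronic energy in the gas phase, raises the barrier, counted from the separated molecules, by 6.8 kcal/mol.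

Now the barriers themselves, in the same order. Level after level on the same structures (the saddle point and the minima on both sides, from B3LYP-D3(BJ)/def2-SVP), the barrier in electronic energy above the separated molecules in the gas phase reads 10.6 kcal/mol at B3LYP-D3(BJ)/def2-SVP, 19.5 kcal/mol at B3LYP/def2-SVP, 7.9 kcal/mol at PBE0-D3(BJ)/def2-SVP and 17.4 kcal/mol at ωB97X-D/6-311+G(d,p).

What remains is the energy between the two ends of the step, and the same levels answer it in the same order. For the step as drawn, the calculation gives a reaction energy of -29.3 kcal/mol at B3LYP-D3(BJ)/def2-SVP in the gas phase, in electronic energy, between the separate, relaxed molecules of the two sides. Next comes a reaction energy of -20.8 kcal/mol at B3LYP/def2-SVP//B3LYP-D3(BJ)/def2-SVP in the gas phase, in electronic energy, between the separate, relaxed molecules of the two sides. Then stands a reaction energy of -37.8 kcal/mol at PBE0-D3(BJ)/def2-SVP//B3LYP-D3(BJ)/def2-SVP in the gas phase, in electronic energy, between the separate, relaxed molecules of the two sides, and the series ends with a reaction energy of -27.5 kcal/mol at ωB97X-D/6-311+G(d,p)//B3LYP-D3(BJ)/def2-SVP in the gas phase, in electronic energy, between the separate, relaxed molecules of the two sides.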